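What do you see around the reacting atoms of this step, `C[CH:3]1[CH2:5][O:6][CH2:9]1>>C[CH:3]=[CH2:5].[O:6]=[CH2:9]`? You see a methyl group and one hydrogen on C3, two hydrogens each on C5 and on C9, and O6 bearing no hydrogen, with a carbon on either side. A carbon-carbon bond breaks, a carbon-oxygen bond breaks, a carbon-carbon single bond becomes a double bond and a carbon-oxygen single bond becomes a double bond: this step and the other members of its class, steps that start from one molecule, taken from two public data sets and computed anew, share this pattern of bonds. The class takes in which changing bonds share an atom and leaves out all else in a structure; in size the members go up to 9 non-hydrogen atoms.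

What is the molecule you start from? It is an oxetane: a saturated ring of four atoms, three carbons and one oxygen, with the methyl group as its one substituent. C3 is joined to C5 and to C9, and O6 links C5 to C9. Which bonds go? C3-C9 breaks, and C5-O6 breaks. These two bonds share no atom, so the ring comes apart into two fragments, one holding C3 and C5, the other O6 and C9. And what do you get? C3-C5 rises to a double bond, giving propene, in which C3 bears the methyl group and one hydrogen and C5 bears two hydrogens. O6-C9 rises to a double bond, giving formaldehyde, in which C9 bears two hydrogens. At the saddle point the reacting atoms C3, C5, O6 and C9 form a ring of four atoms.

Counted from the minimum at the reactant end of the path: electronic energies, gas phase, geometries from B3LYP-D3(BJ)/def2-SVP throughout. From B3LYP-D3(BJ)/def2-SVP to ωB97M-V/def2-TZVP this step's barrier goes from 68.5 kcal/mol to 70.0 kcal/mol: by +1.5 kcal/mol. Among the 99 steps of its class computed alike the median move is +3.8 kcal/mol; between +1.7 kcal/mol and +5.4 kcal/mol lie eight of ten: this step lies under the lower end of that span. What carries over to a next step computed alike is the barrier at B3LYP-D3(BJ)/def2-SVP plus the class's median, with an allowance of 2.1 kcal/mol, as an estimate of the barrier at ωB97M-V/def2-TZVP: in the class itself that held for eight of ten or more of the steps. With nothing added this step's barriers at B3LYP-D3(BJ)/def2-SVP and at ωB97M-V/def2-TZVP lie 1.5 kcal/mol apart; adding the median gives 72.3 kcal/mol and leaves 2.3 kcal/mol: outside the allowance; on this step the median added makes the miss larger, not smaller. The 99 steps counted include this step.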